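The question: for the step `CC(C)/[CH:8]=[S+:5]/[O-:4].O=[N+]([O-])c1cccc([C:7]#[CH:3])c1>>CC(C)[C@H:8]1[S:5][O:4][C:7](c2cccc([N+](=O)[O-])c2)=[CH:3]1`, which bonds change, where does the transition state lie, and do the new bonds change together or one after the other?

The reacting atoms form a ring of five atoms: C8, S5, O4, C7 and C3. Three of them come from the first partner, `CC(C)/[CH:8]=[S+:5]/[O-:4]`. There C8 carries an isopropyl group and a hydrogen and is double-bonded to S5. S5 bears a formal positive charge and is singly bonded to O4, which bears a formal negative charge. The other two atoms come from the second partner, `[CH:3]#[C:7]c1cccc([N+](=O)[O-])c1`. There C7 and C3 share a triple bond; C3 is the terminal carbon with its hydrogen, and C7 carries the benzene ring, which has a nitro group in the meta position.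

As drawn, from left to right, this step is a 1,3-dipolar cycloaddition of a sulfine (a thiocarbonyl oxide) to an alkyne.

Two bonds form: C8-C3 and O4-C7. C8-S5 drops to a single bond, and C3-C7 is drawn as a double bond on the right. S5-O4 is drawn single on both sides. Reading around the ring of the drawn product, C8 is bonded to S5, S5 to O4, O4 to C7, C7 to C3, and C3 to C8. The formal charges on S5 and O4 are gone from the drawing on the right. C7 keeps its benzene ring, C3 its hydrogen, and C8 its isopropyl group and hydrogen.

Two conventions apply to the calculation. Barriers are counted from the complex of the two partners; unless something else is named they are given in electronic energy, in the gas phase, at B3LYP-D3(BJ)/def2-SVP. Bond orders are Wiberg bond orders in the IAO basis and charges are IAO charges.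

Where does the transition state lie? The transition state lies at 31% of the stretch of the path in which the bonds change. Judged by how far the bond changes have come, the transition state is early.

The atoms to look at there are C8 and C3, then O4 and C7. 31% into the stretch of the path in which the bonds change, the electronic energy at B3LYP-D3(BJ)/def2-SVP in the gas phase stands at 19.9 kcal/mol above the complex of the two partners; C8-C3 is 2.07 Å long (bond order 0.42), O4-C7 is 2.48 Å long (0.18).

Which of the two new bonds has come further at this saddle point? C8-C3 is further along than O4-C7 at the transition state.

The climb to the transition state comes out as a 19.9 kcal/mol barrier in electronic energy above the complex of the two partners at B3LYP-D3(BJ)/def2-SVP in the gas phase. Beside it stands a 27.0 kcal/mol barrier in electronic energy above the complex of the two partners at ωB97M-V/def2-TZVP//B3LYP-D3(BJ)/def2-SVP in the gas phase.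

Do the two new bonds change together or one after the other? Along the path O4-C7 lags behind C8-C3. C8-C3 is half changed at 35% of the stretch of the path in which the bonds change, and O4-C7 is half changed at 67% of that stretch. Along the path the bonds change in one stage.

Next, the bonds to read are again C8-C3 and O4-C7. 76% into the stretch of the path in which the bonds change, the electronic energy at B3LYP-D3(BJ)/def2-SVP in the gas phase stands at 6.7 kcal/mol below the complex of the two partners; C8-C3 is 1.57 Å long (bond order 0.95), O4-C7 is 1.89 Å long (0.66).

At 76% of that stretch the path is not yet at its end: the energy there lies 50.6 kcal/mol above the minimum at the product end of the path. The step as a whole has a -57.3 kcal/mol reaction energy in electronic energy between the minima at the two ends of the path at B3LYP-D3(BJ)/def2-SVP in the gas phase. A basis as small as def2-SVP describes oxidised sulfur poorly. On the same geometries the more reliable ωB97M-V/def2-TZVP gives this step a reaction energy of -48.2 kcal/mol.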